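Start with what you can read straight off the drawing: `O=[N+]([O-])c1cccc([C:4]([CH2:7][O:6][CH:5]=[CH2:3])=[CH2:2])c1>>O=[N+]([O-])c1cccc([C:4](=[CH2:7])[CH2:2][CH2:3][CH:5]=[O:6])c1`. On the left, C4 carries an aryl ring with a nitro group meta to it. C4 also holds the methylene end C2 and the methylene C7, and C7 is tied through O6 to the vinyl group C5 and C3. Hydrogen alone fills the remaining positions on C2, C3, C5 and C7.

What has to change? C3-C2 forms and O6-C7 breaks. C5-O6 rises to a double bond, C7-C4 rises to a double bond, C3-C5 drops to a single bond and C4-C2 drops to a single bond. The six reacting atoms form a ring, chair-shaped at the saddle point. As drawn, from left to right, this step is a Claisen-type [3,3]-sigmatropic rearrangement of an allyl vinyl or allyl aryl ether, sulfide or amine.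

What would you expect from the structures alone? The forecaster reasoned that the aryl group on C4 would give some stabilisation at the saddle point. It thought the nitro group would make cleavage of O6-C7 a little harder. It also expected nothing at the unsubstituted vinyl end to speed up the forming C3-C2 bond. For the energy balance, the forecaster argued that the aldehyde carbonyl would be stronger than the vinyl ether system, and that the product would keep a conjugated double bond. The forecaster concluded that the step should lie clearly downhill.

So how high is the climb? What follows is electronic energy at ωB97M-V/def2-TZVP on geometries from B3LYP-D3(BJ)/def2-SVP in the gas phase, with each barrier counted from the reactant at its lowest located minimum, wherever nothing else is named. For this saddle point the calculation arrives at a barrier that comes to 30.4 kcal/mol above the reactant at its lowest located minimum, in electronic energy at ωB97M-V/def2-TZVP//B3LYP-D3(BJ)/def2-SVP in the gas phase. On the height of the climb, the blind forecast of 30.0 kcal/mol for the barrier in electronic energy above the reactant at its lowest located minimum at ωB97M-V/def2-TZVP//B3LYP-D3(BJ)/def2-SVP in the gas phase lies 0.4 kcal/mol under the calculated value and counts as a hit.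

Is that the only barrier you can quote? Take zero-point energy on board and you have a barrier that comes to 29.0 kcal/mol above the reactant at its lowest located minimum, in electronic energy with zero-point energy at ωB97M-V/def2-TZVP//B3LYP-D3(BJ)/def2-SVP in the gas phase. Next comes enthalpy, with a barrier that comes to 28.6 kcal/mol above the reactant at its lowest located minimum, in enthalpy at ωB97M-V/def2-TZVP//B3LYP-D3(BJ)/def2-SVP in the gas phase.

The free energy of activation is the free energy of the saddle point minus that of the reactant. Here you meet a barrier that comes to 30.1 kcal/mol above the reactant at its lowest located minimum, in free energy (harmonic, 1 atm) at ωB97M-V/def2-TZVP//B3LYP-D3(BJ)/def2-SVP in the gas phase. What of the low modes? Their treatment after Grimme gives a barrier that comes to 29.7 kcal/mol above the reactant at its lowest located minimum, in free energy (low modes after Grimme, 1 atm) at ωB97M-V/def2-TZVP//B3LYP-D3(BJ)/def2-SVP in the gas phase. And the standard state? Here you find a barrier that comes to 30.1 kcal/mol above the reactant at its lowest located minimum, in free energy (harmonic, 1 M) at ωB97M-V/def2-TZVP//B3LYP-D3(BJ)/def2-SVP in the gas phase.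

Now hold the structures fixed and change the method. One set of structures, the saddle point and the minima on both sides as optimised at B3LYP-D3(BJ)/def2-SVP, gives a barrier in electronic energy above the reactant at its lowest located minimum in the gas phase of 25.9 kcal/mol at B3LYP-D3(BJ)/def2-SVP, 24.8 kcal/mol at B3LYP-D3(BJ)/def2-TZVP, 28.0 kcal/mol at PBE0-D3(BJ)/def2-SVP, 31.9 kcal/mol at ωB97X-D/def2-SVP and 30.4 kcal/mol at ωB97M-V/def2-TZVP.

What does a continuum medium do? To begin with, going from the gas phase to the SMD (solvation model based on density) continuum model of acetonitrile at B3LYP-D3(BJ)/def2-SVP, in electronic energy, moves the barrier, counted from the reactant at its lowest located minimum, by 0.9 kcal/mol: the two values count as about the same. Turning to the next medium, going from the gas phase to the SMD (solvation model based on density) continuum model of toluene at B3LYP-D3(BJ)/def2-SVP, in electronic energy, moves the barrier, counted from the reactant at its lowest located minimum, by 0.7 kcal/mol: the two values count as about the same.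

Where does the step lead? The step has a reaction energy that comes to -18.7 kcal/mol between the minima at the two ends of the path, in electronic energy at ωB97M-V/def2-TZVP//B3LYP-D3(BJ)/def2-SVP in the gas phase. The path's two species have a reaction energy that comes to -17.7 kcal/mol between the reactant and the product, each at its lowest located minimum, in electronic energy at ωB97M-V/def2-TZVP//B3LYP-D3(BJ)/def2-SVP in the gas phase. The blind forecast of -18.0 kcal/mol for the reaction energy in electronic energy between the reactant and the product, each at its lowest located minimum at ωB97M-V/def2-TZVP//B3LYP-D3(BJ)/def2-SVP in the gas phase lies 0.3 kcal/mol under the calculated value and counts as a hit.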